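I start at the reactant end, and I read the structures. The step is `c1coc([C:4]([O:2][CH2:1][C:7]#[CH:6])=[CH2:8])c1>>c1coc([C:4](=[O:2])[CH2:8][CH:6]=[C:7]=[CH2:1])c1`. As drawn, from left to right, this step is a propargyl Claisen-type [3,3]-sigmatropic rearrangement to an allene. I take the left side. A furan ring carries C4 at the carbon next to the ring oxygen. C4 holds O2 by a single bond and C8 by a double bond. C8 is a terminal methylene. O2 is bonded to C1, a methylene carbon. C1 is bonded to C7, and C7 is triple-bonded to C6, the terminal alkyne carbon. Now I trace a chain: C8, C4, O2, C1, C7, C6. That is six atoms. Its two ends are C8 and C6, and its middle bond is O2-C1.

I take the right side. C8 stands between C4 and C6 there. So I write down what must change. C8-C6 forms. O2-C1 breaks. C4-O2 rises to a double bond, so C4 is a ketone carbon on the furan ring. C8-C4 drops to a single bond. C1-C7 rises to a double bond. C7-C6 drops to a double bond. That leaves an allene across C6, C7 and C1. The six reacting atoms form a ring at the transition state.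

Now I walk the path, and I fix my terms. Here energies are given in electronic energy at B3LYP-D3(BJ)/def2-SVP in the gas phase, unless something else is named, and a barrier is counted from the minimum at the reactant end of the path. Also, by bond order is meant the Wiberg bond order in the IAO basis. I look at C8 and C6, the pair to join, and at O2 and C1, the pair to part. In the calculation, at 3% of the stretch of the path in which the bonds change the electronic energy at B3LYP-D3(BJ)/def2-SVP in the gas phase is 11.6 kcal/mol above the minimum at the reactant end of the path, with C8-C6 at 2.62 Å (bond order 0.06), O2-C1 at 1.47 Å (0.88).

Where does the transition state lie? The transition state lies at 39% of the stretch of the path in which the bonds change. How high does it stand? Computed, it is a 20.9 kcal/mol barrier in electronic energy above the minimum at the reactant end of the path at B3LYP-D3(BJ)/def2-SVP in the gas phase, and beside it stands a 25.7 kcal/mol barrier in electronic energy above the minimum at the reactant end of the path at ωB97M-V/def2-TZVP//B3LYP-D3(BJ)/def2-SVP in the gas phase. How far have the forming and breaking bonds changed at that saddle point? The two forming and breaking bonds have made 35% of their change in bond order at the transition state, on average: by that measure (under 40% early, over 60% late) it is early; where it lies on the way, in per cent of the stretch, is another measure. The path has a single stage.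

I stay with C8-C6 and O2-C1 and go on along the path. Then, at 98% of the stretch of the path in which the bonds change the electronic energy at B3LYP-D3(BJ)/def2-SVP in the gas phase is 11.7 kcal/mol below the minimum at the reactant end of the path, with C8-C6 at 1.56 Å (bond order 0.94), O2-C1 at 2.33 Å (0.05). The point at 98% of that stretch is not the path's end: its energy stands 18.1 kcal/mol above the minimum at the product end of the path. The whole step has a -29.8 kcal/mol reaction energy in electronic energy between the minima at the two ends of the path at B3LYP-D3(BJ)/def2-SVP in the gas phase.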